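What the forecaster could see was a drawing and the bonds that change in it; what it could not see was any number from the calculation. The step as drawn is `O=[C:1]=[C:3](Cl)Cl.C[Si](C)(C)[C:6]#[CH:4]>>C[Si](C)(C)[C:6]1=[CH:4][C:1](=O)[C:3]1(Cl)Cl`. The step drawn here, read from left to right, is a [2+2] cycloaddition of a ketene with an alkyne to a cyclobutenone. Partner A is `O=[C:1]=[C:3](Cl)Cl`, which bears C1 and C3, and partner B is `[CH:4]#[C:6][Si](C)(C)C`, which bears C4 and C6.

Now read the drawing. C1 bears the oxygen, and C3 bears the two chlorines. C6 bears the trimethylsilyl group, and C4 bears a hydrogen. Two bonds form, C1-C4 and C3-C6. The product holds a four-membered ring.

What should the two new bonds look like at the transition state? The forecaster reasoned that the electrophilic central carbon C1 would carry most of the action, and that C3 would close the ring only late. It argued that the two chlorines should also make a side-on approach to C3 costly. The forecaster thought the silyl group would make C4 the more nucleophilic end of the alkyne, and it reasoned that this group would push C3 away from C6. C3-C6 was therefore expected to be long at the saddle point. C1-C4 was expected to be a partially formed carbon-carbon bond, and the forecaster reasoned that the small alkyne carbon would offer little resistance to it.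

How high should the barrier be? The forecaster argued that disturbing a triple bond would cost more than disturbing a double bond. It also reasoned that silicon would give little help to the vinyl-type character developing at C6. Against this, it judged that two chlorines should make the ketene among the most reactive of its kind, and it assumed that the silyl alkyne would be electron-rich enough. The forecaster weighed these effects against each other to reach a figure for the barrier above the complex.

Where on the path should the transition state lie? The forecaster reasoned that one bond would be barely started and that the ring would be far from closed. It concluded that the transition state should be early.

The first question is the geometry of the optimised saddle point, beginning with the bond to C4. The optimised structure has C1-C4 at 1.84 Å at the transition state. The forecast of 1.95 Å for C1-C4 is 0.11 Å longer than the calculated value and counts as a hit.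

The contact at the other end of the ring comes next. In the calculation the saddle point has C3-C6 at 2.79 Å. The forecast of 2.70 Å for C3-C6 is 0.09 Å shorter than the calculated value and counts as a hit. These two contacts finish as C1-C4 at 1.49 Å at the product end of the path and C3-C6 at 1.53 Å.

How far have the bonds come at the saddle point? For this question, by bond order is meant the Wiberg bond order in the IAO basis, by charge the IAO charge, at B3LYP-D3(BJ)/def2-SVP. The new bonds stand at a bond order of 0.45 for C1-C4 at the transition state and a bond order of 0.10 for C3-C6. C1-C4 has made 43% of its change in bond order, while C3-C6 has made 10% of its change in bond order. On average the two forming bonds stand at 27% of their change in bond order. The blind forecast that the transition state would be early holds: this is an early transition state. Along the reaction coordinate, the path runs in two stages through a single transition state, with no minimum between them.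

What passes between the two partners on the way? Their frontier orbitals offer two routes, and the gap from the HOMO of partner B to the LUMO of partner A at B3LYP-D3(BJ)/def2-SVP, 4.9 eV, is smaller than the gap from the HOMO of partner A to the LUMO of partner B at B3LYP-D3(BJ)/def2-SVP, 7.0 eV. At the saddle point, partner B has given up 0.28 e of charge at the transition state, and partner A has taken up 0.28 e of charge at the transition state.

That leaves the energy. The level is ωB97M-V/def2-TZVP//B3LYP-D3(BJ)/def2-SVP in the gas phase and the energies are given in electronic energy, unless something else is named; a barrier is counted from the complex of the two partners. For the step as a whole, the calculation gives a reaction energy in electronic energy between the minima at the two ends of the path at ωB97M-V/def2-TZVP//B3LYP-D3(BJ)/def2-SVP in the gas phase that comes to -44.9 kcal/mol. The climb to the saddle point comes out as a barrier in electronic energy above the complex of the two partners at ωB97M-V/def2-TZVP//B3LYP-D3(BJ)/def2-SVP in the gas phase that comes to 17.6 kcal/mol. The blind forecast of 17.0 kcal/mol for the barrier in electronic energy above the complex of the two partners at ωB97M-V/def2-TZVP//B3LYP-D3(BJ)/def2-SVP in the gas phase lies 0.6 kcal/mol under the calculated value and counts as a hit.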